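Let us begin with what the board shows us. Here is the methyl member as drawn: `[CH2:9]=[NH+:6][CH2-:4].C[CH:7]=[CH2:1]>>C[C@H:7]1[CH2:4][NH:6][CH2:9][CH2:1]1`. The dipole `[CH2:9]=[NH+:6][CH2-:4]` has N6 in the middle and two unsubstituted carbon ends, C4 and C9. The alkene `[CH2:1]=[CH:7]C` carries its methyl group on C7, while C1 is a bare methylene end. In the second member the alkene is `[CH2:1]=[CH:7]OC(=O)OC`, and the one thing we have changed is the group on C7: the methyl group gives way to a methoxycarbonyloxy group, attached through an oxygen atom. Two bonds form, C4-C7 and C9-C1, and a ring of five atoms closes. Our change therefore sits directly on an atom that gains a bond.

What might we have said from the drawings alone? The forecaster pictured the dipole as electron-rich and expected the barrier to fall as the alkene became a better acceptor. It reasoned that a methyl group would do nothing to help. It judged that the oxygen on C7 would donate only weakly into the alkene and would withdraw electrons through the sigma bonds. It also argued that the polar group should stabilize a charge-separated transition state by its dipole. The forecaster concluded that the methoxycarbonyloxy member should have the lower barrier and put a figure on the gap.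

Here the level is ωB97M-V/def2-TZVP//B3LYP-D3(BJ)/def2-SVP in the gas phase, energies are told in electronic energy and a barrier is measured from the separated molecules, save where something else is named. On the order of the two barriers, the blind forecast that the methoxycarbonyloxy member would have the lower barrier holds: the barrier in electronic energy above the separated molecules at ωB97M-V/def2-TZVP//B3LYP-D3(BJ)/def2-SVP in the gas phase for the methyl member, 1.5 kcal/mol, is higher than that for the methoxycarbonyloxy member, -0.6 kcal/mol. The blind forecast of 2.0 kcal/mol for the gap by which the methoxycarbonyloxy member would lie below the other, both barriers taken in electronic energy above the separated molecules at ωB97M-V/def2-TZVP//B3LYP-D3(BJ)/def2-SVP in the gas phase, came out 0.1 kcal/mol too small, which counts as a hit. Going from one member to the other on the board, the barrier in electronic energy above the separated molecules at ωB97M-V/def2-TZVP//B3LYP-D3(BJ)/def2-SVP in the gas phase of the methoxycarbonyloxy member lies 2.1 kcal/mol below that of the methyl member.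

Now we look at the transition states, one member at a time. The changed group stands on C7. The bonds to ask about are C4-C7, at that atom, and then C9-C1, at the other alkene carbon. We write the distances up for the methyl member: C9-C1 at the transition state of the methyl member, 2.47 Å, and C4-C7, 2.50 Å, are about the same. Beside them go those with the new group in place: C9-C1 at the transition state of the methoxycarbonyloxy member, 2.48 Å, and C4-C7, 2.48 Å, are about the same.

How far has each bond come? Bond orders are Wiberg bond orders in the IAO basis, at B3LYP-D3(BJ)/def2-SVP. C9-C1 and C4-C7 are about equally far along at the transition state of the methyl member. C9-C1 and C4-C7 are about equally far along at the transition state of the methoxycarbonyloxy member. Setting the pair next to each other, the two members are about the same in the C9-C1 distance, the C4-C7 distance, the share of its change in bond order that C9-C1 has made and the share of its change in bond order that C4-C7 has made, all at the transition state. As for the place on the path, the transition state is early in both members.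

Then we go to where the step ends, in the finished rings: the reaction energy in electronic energy between the separate, relaxed molecules of the two sides at ωB97M-V/def2-TZVP//B3LYP-D3(BJ)/def2-SVP in the gas phase for the methoxycarbonyloxy member, -74.8 kcal/mol, is lower than that for the methyl member, -72.0 kcal/mol. Finally, we add one further pair of barriers to the board: the barrier in electronic energy above the separated molecules at B3LYP-D3(BJ)/def2-SVP in the gas phase for the methyl member, -0.7 kcal/mol, is higher than that for the methoxycarbonyloxy member, -2.9 kcal/mol.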